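What sits on the reacting atoms? The drawing answers that first: `O=Cc1ccc([C:8]#[N+:1][S-:7])cc1.Cl[C:3]#[CH:5]>>O=Cc1ccc(-[c:8]2[n:1][s:7][cH:5][c:3]2Cl)cc1`. On the left, C8 carries a benzene ring with a formyl group at the para position, and N1 stands between C8 and S7. N1 bears a formal positive charge and S7 a formal negative one. In the partner, C3 carries the chlorine and C5 carries a hydrogen. Two new bonds are drawn: C8-C3 forms and S7-C5 forms. The product carries a five-membered ring, with the formylphenyl group and the chlorine on neighbouring ring carbons.

The step drawn here, read from left to right, is a 1,3-dipolar cycloaddition of a nitrile sulfide to an alkyne.

The drawing tells which atoms join, but it holds no energy. What can be reasoned from the structures alone? The forecaster reasoned that the dipole would bend easily and that the alkyne would offer little resistance. It guessed the height of the barrier from that ease of approach. The forecaster also reasoned that a weak dipole and an alkyne pi bond would be traded for two sigma bonds and a six-electron ring. It guessed the reaction energy from that trade.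

A sceptic asks what a barrier is counted in, and from where, ahead of any figure. What follows is electronic energy at ωB97M-V/def2-TZVP on geometries from B3LYP-D3(BJ)/def2-SVP in the gas phase wherever nothing else is named, with each barrier counted from the separated molecules. Counted that way, the step has a barrier in electronic energy above the separated molecules at ωB97M-V/def2-TZVP//B3LYP-D3(BJ)/def2-SVP in the gas phase that comes to 12.0 kcal/mol. On the height of the saddle point, the blind forecast of 12.0 kcal/mol for the barrier in electronic energy above the separated molecules at ωB97M-V/def2-TZVP//B3LYP-D3(BJ)/def2-SVP in the gas phase is exactly the calculated value and counts as a hit.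

Is that the whole answer? What if the count begins at the complex of the two partners? The same saddle point then stands at a barrier in electronic energy above the complex of the two partners at ωB97M-V/def2-TZVP//B3LYP-D3(BJ)/def2-SVP in the gas phase that comes to 17.6 kcal/mol. How far apart do the two zeros lie? Counted from the complex of the two partners the barrier in electronic energy at B3LYP-D3(BJ)/def2-SVP in the gas phase is 6.9 kcal/mol higher than counted from the separated molecules. Keep basis-set superposition in mind: with a double-zeta basis, partners that sit close use each other's basis functions, so the complex and the saddle point both come out a few kcal/mol too low relative to the separated molecules.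

Does the height depend on the method once the structures stay fixed? Keeping the structures of the saddle point and of the minima on both sides as B3LYP-D3(BJ)/def2-SVP gave them, the barrier in electronic energy above the separated molecules in the gas phase is 8.6 kcal/mol at B3LYP-D3(BJ)/def2-SVP, 12.7 kcal/mol at M06-2X/6-311+G(d,p), 12.7 kcal/mol at M06-2X/6-31G(d) and 12.0 kcal/mol at ωB97M-V/def2-TZVP. Stated as a shift, going from B3LYP-D3(BJ)/def2-SVP to M06-2X/6-311+G(d,p)//B3LYP-D3(BJ)/def2-SVP, in electronic energy in the gas phase, raises the barrier, counted from the separated molecules, by 4.1 kcal/mol. Alongside it, going from B3LYP-D3(BJ)/def2-SVP to M06-2X/6-31G(d)//B3LYP-D3(BJ)/def2-SVP, in electronic energy in the gas phase, raises the barrier, counted from the separated molecules, by 4.1 kcal/mol.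

What does a surrounding continuum do to the count? Going from the gas phase to a conductor-like polarizable continuum model of acetonitrile at B3LYP-D3(BJ)/def2-SVP, in electronic energy, raises the barrier, counted from the separated molecules, by 2.2 kcal/mol. Likewise, going from the gas phase to the SMD (solvation model based on density) continuum model of acetonitrile at B3LYP-D3(BJ)/def2-SVP, in electronic energy, raises the barrier, counted from the separated molecules, by 2.1 kcal/mol. For the other solvent, going from the gas phase to a conductor-like polarizable continuum model of toluene at B3LYP-D3(BJ)/def2-SVP, in electronic energy, raises the barrier, counted from the separated molecules, by 1.1 kcal/mol. Likewise there, going from the gas phase to the SMD (solvation model based on density) continuum model of toluene at B3LYP-D3(BJ)/def2-SVP, in electronic energy, raises the barrier, counted from the separated molecules, by 1.6 kcal/mol.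

Where does the step lead? The step has a reaction energy in electronic energy between the minima at the two ends of the path at ωB97M-V/def2-TZVP//B3LYP-D3(BJ)/def2-SVP in the gas phase that comes to -86.1 kcal/mol. It also has a reaction energy in electronic energy between the minima at the two ends of the path at B3LYP-D3(BJ)/def2-SVP in the gas phase that comes to -77.3 kcal/mol. The calculation also holds a reaction energy in electronic energy between the separate, relaxed molecules of the two sides at ωB97M-V/def2-TZVP//B3LYP-D3(BJ)/def2-SVP in the gas phase that comes to -91.8 kcal/mol. The blind forecast of -68.0 kcal/mol for the reaction energy in electronic energy between the separate, relaxed molecules of the two sides at ωB97M-V/def2-TZVP//B3LYP-D3(BJ)/def2-SVP in the gas phase lies 23.8 kcal/mol over the calculated value.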